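What sits on the reacting atoms of `C[N+:2]([B-:7](F)(F)[CH2:6][CH:9]=[CH2:5])=[CH2:8]>>C[N:2]([B:7](F)F)[CH2:8][CH2:5][CH:9]=[CH2:6]`? B7 carries two fluorine atoms, the allyl chain through C6, and N2. N2 carries a methyl group and is double-bonded to the methylene carbon C8. C5 is the methylene end of the allyl chain, joined by a double bond to C9, which bears one hydrogen.

The step drawn here, read from left to right, is a transfer of the allyl group from boron to the imine carbon within the adduct of an allylborane with an imine, over a ring of six, giving an aminoborane.

Which formal charges are drawn? In the reactant, N2 carries a positive charge and B7 a negative one; the product is drawn with neither charge.

Which bonds change? C5-C8 forms and C6-B7 breaks. C9-C6 rises to a double bond, while C5-C9 and N2-C8 each drop to a single bond. In the product, the chain hangs from C8 through C5 and ends in the methylene carbon C6.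

The level is B3LYP-D3(BJ)/def2-SVP throughout, and the kind of energy is electronic; the zero of every barrier is the reactant at its lowest located minimum; the structures are the gas-phase ones throughout, and a solvent model is laid on them in single-point calculations.

From the gas phase to a conductor-like polarizable continuum model of toluene this step's barrier goes from 11.4 kcal/mol to 12.9 kcal/mol: the change of medium shifts the barrier by +1.5 kcal/mol.

Looking at all 81 counted steps of this class, the barrier shifts by a median of +1.2 kcal/mol, in eight of ten steps by +0.5 kcal/mol to +1.8 kcal/mol; this step, itself counted, lies within that span.

For a further step that belongs to this class, the barrier in the conductor-like model of toluene is estimated as the one in the gas phase plus 1.2 kcal/mol; that estimate has a margin of 0.7 kcal/mol, the farthest that the span runs from its median; that margin is on the change of medium alone; more than half of the median shift is margin here (0.7 kcal/mol of 1.2 kcal/mol): the direction carries to a further step, the size much less so.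

Taking this step as the case, 11.4 kcal/mol plus 1.2 kcal/mol is 12.6 kcal/mol; computed in the conductor-like model of toluene, the barrier is 12.9 kcal/mol, a distance of 0.3 kcal/mol, inside the margin; had nothing been added, 1.5 kcal/mol would lie between the two. The path computed for this step runs through the boat saddle point.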